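Which bonds, by their atom labels, have to be made and broken in `O=[C:9]1[O:2][CH2:6][CH:3]=[CH:1][C@@H:5]1c1ccoc1>>O=[C:9]=[O:2].c1cc(/[CH:5]=[CH:1]/[CH:3]=[CH2:6])co1`? The step drawn here, read from left to right, is a retro-hetero-Diels-Alder loss of carbon dioxide from a 3,6-dihydro-2-pyranone to a diene. Start with the breaks: two bonds break, C5-C9 and C6-O2. And what is made? Look for a new link between atoms that are apart in the reactant, and you find none: every bond made here stands between atoms already bonded. C5-C1 rises to a double bond, C3-C6 rises to a double bond, and O2-C9 rises to a double bond. C1-C3 drops to a single bond.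

What does the reactant look like around these atoms? Its ring has six members, and you walk round it as C9, O2, C6, C3, C1, C5 and back to C9. C9 is the carbonyl carbon: it bears a doubly bonded oxygen outside the ring, and its two other bonds run to O2 and C5. O2 is the ring oxygen of the ester group, linking C9 to C6. C6 is a methylene carbon with two hydrogens. C3 and C1 each bear one hydrogen and share the carbon-carbon double bond of the ring. C5 is the stereocentre: it bears one hydrogen and a furan ring, bonded through a furan carbon one atom removed from the furan oxygen.

And what comes out? Two molecules. In carbon dioxide, `O=[C:9]=[O:2]`, C9 now bears two double bonds to oxygen. In the diene `[CH2:6]=[CH:3]/[CH:1]=[CH:5]/c1ccoc1`, C6 is a methylene end, C5 is no longer a stereocentre, and the furan ring on C5 and C3 on C1 stand trans across the new double bond.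

Geometries from B3LYP-D3(BJ)/def2-SVP; on them electronic energies in the gas phase, barriers from the reactant at its lowest located minimum. At B3LYP-D3(BJ)/def2-SVP this step's barrier is 38.5 kcal/mol, at ωB97M-V/def2-TZVP 44.5 kcal/mol: a move by +6.0 kcal/mol. In its class, 476 steps computed alike, the same change comes to +5.8 kcal/mol in the median and to between +4.9 kcal/mol and +7.3 kcal/mol in eight of ten: this step lies inside that span. The barrier at B3LYP-D3(BJ)/def2-SVP with the class's median added came within 1.5 kcal/mol of the barrier at ωB97M-V/def2-TZVP in eight of ten or more of these steps: allow for as much on a next step of the class. For this step the sum is 44.3 kcal/mol and the barrier at ωB97M-V/def2-TZVP 44.5 kcal/mol: 0.2 kcal/mol apart, within the allowance.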